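Let us put the 2-chlorophenyl member on the board as drawn: `C[CH:3](C)[S:9][S@@:2](c1ccccc1Cl)=[O:4]>>C[C:3](C)=[S:9].Clc1ccccc1[S:2][OH:4]`. We read it from the left. C3 carries two methyl groups and H3, and it is bonded to S9. S9 is bonded to S2, and S2 carries O4 and the aryl ring. The second member is `CC(C)S[S@](=O)c1ccccc1F`, and we see one difference: chlorine on the ring in one member, fluorine in the other.

Now we compare the two sides of the arrow. H3 ends up on O4, so H3-O4 forms, H3-C3 breaks and S9-S2 breaks. C3-S9 rises to a double bond, and S2-O4 drops to a single bond. At the transition state, C3, H3, O4, S2 and S9 form a ring of five atoms. The halogen stands on the second ring carbon counted from S2. That places the change further off, outside the reacting ring.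

What should a change out there do? The forecaster reasoned that both halogens would pull electrons from the ring, with fluorine pulling somewhat more strongly. It reasoned that this pull would make O4 a weaker acceptor of H3. It argued that the same pull would ease the departure of the fragment holding S2 and O4. It thought these two effects would largely cancel. The polarizable chlorine should nudge its barrier slightly down. The stronger pull of fluorine on O4 should nudge its barrier slightly up. The forecaster concluded that the 2-chlorophenyl member would come out marginally lower and that the two barriers would be effectively the same.

Unless the sentence names something else, read every energy as electronic energy at ωB97M-V/def2-TZVP on geometries from B3LYP-D3(BJ)/def2-SVP in the gas phase and every barrier as measured from the reactant at its lowest located minimum. The blind forecast that the two barriers would come out about the same does not hold: the barrier in electronic energy above the reactant at its lowest located minimum at ωB97M-V/def2-TZVP//B3LYP-D3(BJ)/def2-SVP in the gas phase for the 2-fluorophenyl member, 29.4 kcal/mol, is higher than that for the 2-chlorophenyl member, 28.3 kcal/mol. As to size, the blind forecast of 0.5 kcal/mol for the gap between the two barriers in electronic energy above the reactant at its lowest located minimum at ωB97M-V/def2-TZVP//B3LYP-D3(BJ)/def2-SVP in the gas phase came out 0.6 kcal/mol too small. From one member to the other, the barrier in electronic energy above the reactant at its lowest located minimum at ωB97M-V/def2-TZVP//B3LYP-D3(BJ)/def2-SVP in the gas phase of the 2-fluorophenyl member lies 1.1 kcal/mol above that of the 2-chlorophenyl member.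

Now we look at each member's transition state. The charges are IAO charges and the bond orders are of Wiberg's kind, in the IAO basis, at B3LYP-D3(BJ)/def2-SVP. We begin at S2, the atom that carries the ring, with S9-S2, and then go on to the two bonds at H3. At the transition state of the 2-chlorophenyl member, H3-O4, H3-C3 and S9-S2 are about equally far along. Turning to fluorine, at the transition state of the 2-fluorophenyl member, H3-O4, H3-C3 and S9-S2 are about equally far along. As for where the saddle point sits on the path, the transition state is central in both members.

We can now set the charges and the bond changes of the two members side by side: the two members are about the same in the share of its change in bond order that H3-O4 has made, the share of its change in bond order that H3-C3 has made, the share of its change in bond order that S9-S2 has made, the charge on H3, the charge on C3, the charge on S9, the charge on S2 and the charge on O4, all at the transition state.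

Next we ask where the step ends, with the two products drawn apart. Here the reaction energy in electronic energy between the separate, relaxed molecules of the two sides at ωB97M-V/def2-TZVP//B3LYP-D3(BJ)/def2-SVP in the gas phase for the 2-chlorophenyl member, 14.9 kcal/mol, and that for the 2-fluorophenyl member, 15.9 kcal/mol, are about the same.

We finish with the method behind the geometries, and for it the barrier in electronic energy above the reactant at its lowest located minimum at B3LYP-D3(BJ)/def2-SVP in the gas phase for the 2-chlorophenyl member, 16.4 kcal/mol, and that for the 2-fluorophenyl member, 16.8 kcal/mol, are about the same.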